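`[BH3-:6][NH3+:5].CC(C)OC[C:2](C)=[O:4]>>[BH2:6][NH2:5].CC(C)OC[C@@H:2](C)[OH:4]`

`[BH3-:6][NH3+:5].C[C:2](CC1OCCO1)=[O:4]>>[BH2:6][NH2:5].C[C@@H:2](CC1OCCO1)[OH:4]`

Taken from left to right as drawn, the one reaction is a transfer of two hydrogens from an amine borane to a carbonyl group and so is the other.

In both reactions the left-hand side holds the same amine borane, with H5 on N5 and H6 on B6, beside a methyl ketone whose carbonyl group joins C2 and O4. The right-hand side of each holds the boron-nitrogen molecule that remains once H5 and H6 have left it, now drawn with no formal charges, beside a secondary alcohol. H5-O4 forms and H6-C2 forms, while H5-N5 breaks and B6-H6 breaks. C2-O4 drops to a single bond, and O4 becomes the oxygen of a hydroxy group. One group differs between the two reactions. The isopropoxy member carries an isopropoxy group, attached through its oxygen. The 1,3-dioxolan-2-yl member carries a five-membered ring of three carbons and two oxygens, attached through the ring carbon that lies between the two oxygens. On the left-hand side this group stands on the methylene carbon next to C2, and thus on none of the atoms whose bonds change. On the right-hand side it stands on that same methylene carbon, next to C2, which now bears the former H6 and the hydroxy group.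

The same structures, those optimised at B3LYP-D3(BJ)/def2-SVP, are used at both levels; both reaction energies are defined alike: the difference between the separate, relaxed molecules of the two sides, with the left-hand side subtracted; the reaction energies compared are electronic ones, for the gas phase; reaction energies are ranked with their signs, the more negative being the lower, and not ranked at 1.0 kcal/mol or less apart. The isopropoxy member's reaction energy at B3LYP-D3(BJ)/def2-SVP amounts to -21.6 kcal/mol, the 1,3-dioxolan-2-yl member's to -21.0 kcal/mol: a difference of 0.6 kcal/mol, too close to call. The reaction energies at ωB97M-V/def2-TZVP are -23.2 kcal/mol (the isopropoxy member) and -21.4 kcal/mol (the 1,3-dioxolan-2-yl member), so that the isopropoxy member lies 1.8 kcal/mol lower. Subtracting the isopropoxy member's reaction energy from the 1,3-dioxolan-2-yl member's gives the energy of a formal exchange: the 1,3-dioxolan-2-yl member's reaction forwards, the isopropoxy member's backwards. As the level changes, the isopropoxy member's reaction energy shifts by -1.6 kcal/mol, the 1,3-dioxolan-2-yl member's by -0.4 kcal/mol: the difference goes from +0.6 kcal/mol to +1.8 kcal/mol, a change of 1.2 kcal/mol. From 249 reactions of this class 271 pairs were formed and counted: this change of level shifts a reaction energy by 1.7 kcal/mol and the difference within a pair by 0.5 kcal/mol, median sizes; in eight pairs out of ten the difference changes by at most 1.3 kcal/mol; a lower member is named at B3LYP-D3(BJ)/def2-SVP in 198 pairs; at ωB97M-V/def2-TZVP that member stays lower in 183, gives way in none, and the call is too close in 15; this pair was itself counted. Looking ahead to the next pair of this class, no correction is applied: the difference at B3LYP-D3(BJ)/def2-SVP is taken over at ωB97M-V/def2-TZVP, and eight times out of ten that misses by 1.3 kcal/mol or less; of the 198 ranked pairs the ranking survives in 183; one reaction energy alone shifts by 1.7 kcal/mol in the median, at least double the 0.5 kcal/mol of a difference; agreement between the two settings is counted; the accuracy of either level is a separate matter. This pair's own difference changes by 1.2 kcal/mol between the two settings, within the rule's 1.3 kcal/mol; no ranking can be given at B3LYP-D3(BJ)/def2-SVP; at ωB97M-V/def2-TZVP the isopropoxy member is the lower.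

How often such an estimate holds was counted on some computed cases of the class; for further cases it may hold less often.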